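`COC[N:1]=[N+:4]=[N-:9].CC[CH:5]=[C:7](C)C`

Start with the ring of five reacting atoms: N1, N4 and N9 from the azide, C5 and C7 from the alkene. You can trace it round with me: N1 to N4, N4 to N9, N9 to C7, C7 to C5, and C5 back to N1. Here is the step as drawn, with the labels on the reacting atoms: `COC[N:1]=[N+:4]=[N-:9].CC[CH:5]=[C:7](C)C>>CC[C@H:5]1[N:1](COC)[N:4]=[N:9][C:7]1(C)C`.

As drawn, from left to right, this step is a 1,3-dipolar cycloaddition of an azide to an alkene.

Read the left side with me. In the azide, N1 carries the methoxymethyl group, N4 is the central nitrogen with a formal plus charge, and N9 is the terminal nitrogen with a formal minus charge. In the alkene, C5 carries an ethyl group and one hydrogen, and C7 carries two methyl groups. Now read the right side. N1 is bonded to C5, N9 is bonded to C7, and you are looking at a five-membered ring of three nitrogens in a row and two carbons. N1 still carries its methoxymethyl group, C5 its ethyl group, and C7 its two methyl groups. The formal charges of the azide are gone. So two bonds form, N1-C5 and N9-C7. As drawn, C5-C7 drops to a single bond, and N1-N4 drops to a single bond as well.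

Two conventions before we walk the path. Unless the sentence names something else, read every energy as electronic energy at B3LYP-D3(BJ)/def2-SVP in the gas phase and every barrier as measured from the complex of the two partners. The charges are IAO charges and the bond orders are of Wiberg's kind, in the IAO basis.

Now put your finger on N1 and C5, and on N9 and C7, and walk with me from the reactant end. How far apart do those two pairs stand, and what is the energy there? 23% into the stretch of the path in which the bonds change, the electronic energy at B3LYP-D3(BJ)/def2-SVP in the gas phase stands at 17.4 kcal/mol above the complex of the two partners; N1-C5 is 2.35 Å long (bond order 0.14), N9-C7 is 2.37 Å long (0.15).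

Keep walking. Where does the transition state lie? 42% of the stretch of the path in which the bonds change lies before the transition state. What kind of transition state is it? Judged by how far the bond changes have come at the transition state, 34% on average (under 40% early, over 60% late), the transition state is early; the per cent of the stretch says where it lies on the way, which is another measure. And how high does it stand? The calculation finds a 19.9 kcal/mol barrier above the complex of the two partners, in electronic energy at B3LYP-D3(BJ)/def2-SVP in the gas phase. Beside it stands a 24.8 kcal/mol barrier above the complex of the two partners, in electronic energy at ωB97M-V/def2-TZVP//B3LYP-D3(BJ)/def2-SVP in the gas phase.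

Along the path the bonds change in one stage.

Carry on past the saddle point, with your eyes on N1 and N9. What are N1-C5 and N9-C7 like there? 74% into the stretch of the path in which the bonds change, the electronic energy at B3LYP-D3(BJ)/def2-SVP in the gas phase stands at 8.6 kcal/mol above the complex of the two partners; N1-C5 is 1.88 Å long (bond order 0.68), N9-C7 is 1.78 Å long (0.74).

From the point at 74% of that stretch the energy has 30.0 kcal/mol yet to fall to the minimum at the product end of the path. The step has a -21.4 kcal/mol reaction energy between the minima at the two ends of the path, in electronic energy at B3LYP-D3(BJ)/def2-SVP in the gas phase.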